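Read from `C[N:6]=[C:1]=[N:8]C1OCCO1.C[C:4](=[O:5])[OH:7]>>C[NH:6]/[C:1](=[N:8]/C1OCCO1)[O:5][C:4](C)=[O:7]`, the bonds to be made are N6-H7 and C1-O5, and the bond to be broken is O7-H7. The step drawn here, read from left to right, is an addition of a carboxylic acid to a carbodiimide over a ring of six, giving the O-acylisourea. Two molecules enter the step and one leaves it. The carbodiimide `C[N:6]=[C:1]=[N:8]C1OCCO1` holds C1 as its central carbon, doubly bonded to both N6 and N8 and bearing no hydrogen. N6 carries a methyl group. The substituent on the other nitrogen is a saturated ring of five atoms, three carbons and two oxygens. This ring is attached through the carbon that stands between its two oxygens, and that carbon bears one hydrogen. The atom next to N8 therefore carries two oxygens, whereas the atom next to N6 is the carbon of a methyl group. Acetic acid, `C[C:4](=[O:5])[OH:7]`, brings the remaining reacting atoms. Its C4 carries a methyl group, a double bond to O5 and a single bond to O7, and O7 carries H7.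

The account of the step runs through these atoms. H7 leaves O7 and goes to N6. O5, the oxygen drawn with a double bond in the acid, is the oxygen that binds to C1, so the oxygen that gives up the hydrogen is a different atom from the oxygen that attaches to the carbodiimide carbon. In the product `C[NH:6]/[C:1](=[N:8]/C1OCCO1)[O:5][C:4](C)=[O:7]`, C4-O7 rises to a double bond, O5-C4 drops to a single bond, and N6-C1 drops to a single bond. O5 now bridges C1 and C4, and C4 still bears its methyl group. N6 now bears its methyl group, the former H7 and C1. C1 is bonded to N6 and O5 by single bonds and is drawn with a double bond to N8, which still carries the ring of five atoms. The ring and both methyl groups appear unchanged on the two sides of the reaction, and every atom of the two starting molecules stays in the one product.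

A bond's progress is the share made of its change in Wiberg bond order from end to end of the path; the energies, electronic, in the gas phase, at B3LYP-D3(BJ)/def2-SVP, count from the complex of the two partners. 16.6 kcal/mol is the barrier, -4.2 kcal/mol the reaction energy. The saddle point has N6-H7 at 1.14 Å (bond order 0.58), C1-O5 at 2.09 Å (bond order 0.23) and O7-H7 at 1.38 Å (bond order 0.29). On the mean the three forming and breaking bonds have come 51% of their way at the saddle point; the 47 steps of its class computed alike show a median of 48%, eight of ten between 43% and 51%: this step lies at the upper edge of that span, within a point of its end. Of these steps the half with a reaction energy of -5.9 kcal/mol or under has its saddle points at a median of 47%, the other half at 50%: in this class the bonds have come less far at the saddle points of the more downhill steps; this step is of the less downhill half. Its class beside two others computed alike, in the order of their median reaction energies; each gives that median and the median of how far the bonds have come at the saddle points: 108 steps of the kind a 1,5-electrocyclisation of an N-vinyl nitrile imine: -39.9 kcal/mol, 26%; 246 steps of the kind a retro-Diels-Alder loss of carbon dioxide from the bicyclic adduct of a 2-pyrone and an alkene: -9.5 kcal/mol, 54%; this step's own class, 47 steps: -5.9 kcal/mol, 48%. In this step's class the bonds have come within 5 points of the class's median in eight of ten or more of the steps: so much to allow for on a next step of the class; less far the more downhill that next step is. At the more reliable ωB97M-V/def2-TZVP the median reaction energy for the 1,5-electrocyclisation of an N-vinyl nitrile imine would be about -51 kcal/mol in place of -39.9 kcal/mol.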